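On seeing the two structures, the forecaster thought of a cycloaddition in which both new sigma bonds would be made in one go. It reasoned that the five-membered ring would supply four carbons and that the alkene of the nitrile would supply the other two. The ring oxygen was expected to end up as the bridge of a bicyclic adduct.

For the height of the climb, the forecaster weighed two things against each other. The forecaster reasoned that the delocalised ring would have to give up its delocalisation, and it expected this to push the barrier above that of an open-chain diene. It thought that the cyano group should pull the barrier back somewhat by polarising the alkene and closing the frontier orbital gap. Bromine, in the forecaster's view, would be mildly withdrawing through the sigma framework and mildly donating through its lone pairs, so that it should shift the electronic part of the barrier only slightly.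

For the geometry, the forecaster expected two forming bonds of unequal length. It reasoned that the bond to the unsubstituted methylene carbon should be the more developed one with this alkene. It thought that bromine on the ring terminus would stretch that same bond again somewhat, so that the inequality should stay moderate. The forecaster judged that both distances would still be well off a single bond while the new ring would already be taking shape, and it concluded that the saddle point should lie in the middle of the path.

Now let us put names on the board before we look at anything computed: partner A is `Br[c:6]1[cH:7][cH:9][cH:2]o1`, which bears C2, C6, C7 and C9, and partner B is `[CH2:3]=[CH:1]C#N`, which bears C1 and C3. Reading the drawn structures, C6 carries the bromine and is joined to the ring oxygen, and C2 is the other carbon next to that oxygen. C1 carries the cyano group and C3 is the methylene end. The new bonds are C6-C3, which forms, and C2-C1, which forms. Within the ring, C7-C9 rises to a double bond, while C6-C7 drops to a single bond and C9-C2 drops to a single bond. In the alkene, C3-C1 drops to a single bond. The reacting atoms make a ring of six at the transition state, and the approach treated is the endo one.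

We start with the geometry of the saddle point, on the bromine side. The optimised structure has C6-C3 at 2.00 Å at the transition state. On that distance, the forecast of 2.15 Å for C6-C3 was 0.15 Å too long, which counts as a hit. On the cyano side we find C2-C1 at 2.29 Å. The forecast of 2.30 Å for C2-C1 was 0.01 Å too long, which counts as a hit.

Lengths alone tell us only part of where we stand on the path, and for the rest we need a convention: by bond order is meant the Wiberg bond order in the IAO basis, by charge the IAO charge, at B3LYP-D3(BJ)/def2-SVP. With that in hand, C6-C3 stands at 52% of its change in bond order at the transition state, and C2-C1 stands at 36% of its change in bond order. For the pair, the two forming bonds have made 44% of their change in bond order on average. As to the place of the saddle point along the path, the blind forecast that the transition state would be central holds: this is a central transition state.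

What does it cost to get there? A word on bookkeeping: barriers are counted from the separated molecules; unless something else is named they are given in electronic energy with zero-point energy, in the gas phase, at ωB97M-V/def2-TZVP//B3LYP-D3(BJ)/def2-SVP. We can split the climb into what each molecule pays and what they get back. Bending the ring into shape takes 21.3 kcal/mol of electronic energy to distort partner A into its transition-state shape at B3LYP-D3(BJ)/def2-SVP in the gas phase. The alkene needs 12.2 kcal/mol of electronic energy to distort partner B into its transition-state shape at B3LYP-D3(BJ)/def2-SVP in the gas phase. Against these stands an electronic interaction energy of -18.7 kcal/mol between the two distorted partners at the transition state at B3LYP-D3(BJ)/def2-SVP in the gas phase. At the geometry level itself we see a barrier in electronic energy above the separated molecules at B3LYP-D3(BJ)/def2-SVP in the gas phase that comes to 14.7 kcal/mol. The refined energy leaves us with a barrier in electronic energy with zero-point energy above the separated molecules at ωB97M-V/def2-TZVP//B3LYP-D3(BJ)/def2-SVP in the gas phase that comes to 19.3 kcal/mol. For this height, the blind forecast of 22.0 kcal/mol for the barrier in electronic energy with zero-point energy above the separated molecules at ωB97M-V/def2-TZVP//B3LYP-D3(BJ)/def2-SVP in the gas phase was 2.7 kcal/mol too high.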